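The bonds that have to break in `CCOC(=O)[C:10]1=[C:4](C(=O)OC)[C:1](=[O:8])[C:2](=[O:9])[N:5]1C>>CCOC(=O)/[C:10]([C:4](C(=O)OC)=[C:1]=[O:8])=[N:5]\C.[C-:2]#[O+:9]` are N5-C2 and C2-C1. Between atoms that are unbonded in the reactant, no new bond forms.

As drawn, from left to right, this step is a loss of carbon monoxide from a pyrrole-2,3-dione to an imidoylketene.

The reactant is a five-membered ring of C10, C4, C1, C2 and N5. C10 and C4 are joined by a double bond, the one carbon-carbon double bond of the ring; C10 bears an ethyl ester group, and C4 bears a methyl ester group. Next to C4 stands C1, a ketone carbon with O8 double-bonded to it. C2 is the neighbouring carbonyl carbon, with O9 double-bonded to it, and it is bonded to the ring nitrogen N5. N5 bears a methyl group and has single bonds to C2 and to C10.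

Both bonds that break end at C2, so this one carbon leaves the ring with its oxygen O9, and the ring opens. C2-O9 rises to a triple bond in the departing carbon monoxide, drawn with a formal negative charge on C2 and a formal positive charge on O9. The four remaining ring atoms form an open chain that runs N5, C10, C4, C1. N5-C10 rises to a double bond, and N5 now bears C10 and its methyl group alone. C4-C10 drops to a single bond. C1-C4 rises to a double bond, so C1 has double bonds to C4 and to O8 and carries no further substituent. C10 keeps its ethyl ester group and C4 its methyl ester group. No bond to hydrogen changes.

Both barriers count from the reactant at its lowest located minimum, at B3LYP-D3(BJ)/def2-SVP in the gas phase, with geometries and harmonic frequencies of that level; in this class one molecule passes through the saddle point. Added here is the change in zero-point energy, the energy that a molecule's vibrations keep even at absolute zero. A correction of -3.3 kcal/mol leads from 42.8 kcal/mol in electronic energy to 39.5 kcal/mol with zero-point energy. Four in five of 176 counted reactions of the class show a correction from -3.7 kcal/mol to -3.2 kcal/mol, median -3.5 kcal/mol. Taking 3.5 kcal/mol off the electronic barrier of each of these reactions gave the one with zero-point energy to within 0.3 kcal/mol in at least four cases in five: the margin to keep. Here: 39.3 kcal/mol with the median correction, 39.5 kcal/mol by the calculation: 0.2 kcal/mol apart, inside the margin.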